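`[CH:9]#[N+:4][S-:7].c1coc([CH:2]=[O:6])n1`

Bonds C9-C2 and S7-O6 have to be made in this step: `[CH:9]#[N+:4][S-:7].c1coc([CH:2]=[O:6])n1>>c1coc([C@H:2]2[CH:9]=[N:4][S:7][O:6]2)n1`. The step drawn here, read from left to right, is a 1,3-dipolar cycloaddition of a nitrile sulfide to a carbonyl group. This way round is one of two ways in which these two partners could add; calculation alone does not settle which way such partners take in an experiment. The nitrile sulfide is a chain of three heavy atoms. C9 is the end carbon and bears one hydrogen, N4 in the middle carries the formal positive charge and is triple-bonded to C9, and S7 at the other end carries the formal negative charge. The other molecule is an aldehyde. Its carbon, C2, bears one hydrogen and is bonded to an oxazole ring at the ring carbon between the ring oxygen and the ring nitrogen, and O6 is its doubly bonded oxygen. The two ends of the chain join the two ends of the carbonyl group: C9-C2 forms from carbon to carbon, and S7-O6 forms from sulfur to oxygen. C2-O6 drops to a single bond. C9-N4 drops to a double bond. The product holds a new five-membered ring of C2, C9, N4, S7 and O6, with both formal charges gone. C2 is now a stereocentre that bears its hydrogen, the oxazole ring, O6 and C9. Harmonic frequencies, geometries and energies all come from B3LYP-D3(BJ)/def2-SVP; ideal gases, 1 atm each, 298.15 K; both barriers are heights above the separated molecules; throughout this class two molecules meet at the saddle point. From electronic to Gibbs free energy a barrier adds three changes: zero-point energy, thermal enthalpy, and entropy times minus the temperature. A barrier of 23.6 kcal/mol in free energy stands beside this step's electronic barrier of 11.4 kcal/mol: the correction is +12.2 kcal/mol. By itself the entropy term is +11.7 kcal/mol: two molecules that moved freely are one unit at the saddle point, and that motion is now vibration. A median correction of +13.8 kcal/mol comes from 52 counted steps of the class; the range +12.3 kcal/mol to +15.1 kcal/mol covers four of five; the step told here lies under that range. Add 13.8 kcal/mol to a further step's electronic barrier to estimate its barrier in free energy; of the class's counted steps at least four in five lay within the margin, 1.5 kcal/mol. Here: 11.4 kcal/mol plus 13.8 kcal/mol makes 25.2 kcal/mol, against 23.6 kcal/mol computed: 1.6 kcal/mol apart, outside the margin.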